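The forecaster had only the drawn structures, the bond that changes, the method and the question in front of it; it saw none of the numbers of the calculation. The reactant is `C=C1[C-:6](C)[C:9](=[CH2:7])[N+:1]1(C)C`, a four-membered ring that holds a positively charged nitrogen N1 with two methyl groups and a negatively charged carbon C6 with one methyl group. C9 sits in the ring between N1 and C6 and carries the methylene carbon C7 outside the ring. The fourth ring carbon carries a methylene group of its own. The product is `C=C([C:6](C)=[C:9]=[CH2:7])[N:1](C)C`, an open chain without formal charges. Between the two drawings N1-C9 breaks and C9-C6 rises to a double bond. C9 is then the middle carbon of two adjoining double bonds, and N1 is a neutral dimethylamino nitrogen.

The forecaster reasoned that the product side should be much the better one, since the small ring opens and the opposite charges cancel. It expected a conjugated chain to add to that gain. From a large release of energy the forecaster inferred an early transition state, in which N1-C9 would be stretched only moderately beyond a normal single bond. The forecaster thought that the lone pair on C6 was well placed to push the neighbouring bond open, and that the methyl group on C6 would make the carbanion less comfortable. The forecaster concluded that the barrier should be small.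

Now the calculation, geometry before energies. At the saddle point it gives N1-C9 at 1.84 Å at the transition state. For what follows, charges are IAO charges and bond orders are Wiberg bond orders in the IAO basis, at B3LYP-D3(BJ)/def2-SVP on the data set's geometries. The breaking bond shows a bond order of 0.53 for N1-C9 at the transition state, and on its share of the change: N1-C9 has made 39% of its change in bond order. Its two neighbours at C9 show a bond order of 1.47 for C9-C6 and a bond order of 1.71 for C9-C7. The charges that the calculation gives are 0.12 e on C9 and -0.05 e on N1.

The next question is how high the saddle point stands, and that needs a convention: unless something else is named, an energy here is an electronic energy at B3LYP-D3/TZVP in the gas phase, and a barrier is counted from the reactant as the data set optimised it on its own. Bond orders and charges are ours, at B3LYP-D3(BJ)/def2-SVP on the geometries of the RGD1 data set; the energies are that set's own, at B3LYP-D3/TZVP; the set assigned the saddle point to this reaction with a trained classifier, and it reports no path followed from it at a DFT level. The data set lists this step in the opposite direction: the side told here as the reactant is the one that it lists as the product, and the barrier told here is counted from the data set's own energies of the saddle point and of that side. For the ring opening the calculation gives an 8.5 kcal/mol barrier in electronic energy at B3LYP-D3/TZVP in the gas phase (above the reactant as the data set optimised it on its own). Between the two sides it gives a reaction energy in electronic energy at B3LYP-D3/TZVP in the gas phase (between the molecules of the two sides, each as the data set optimised it on its own) that comes to -24.2 kcal/mol. For the way back, closing the ring again, it gives a reverse barrier in electronic energy at B3LYP-D3/TZVP in the gas phase (above the product as the data set optimised it on its own) that comes to 32.8 kcal/mol.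

That leaves the three items on which the forecaster committed itself. On the height of the barrier: the blind forecast of 11.0 kcal/mol for the barrier in electronic energy at B3LYP-D3/TZVP in the gas phase (above the reactant as the data set optimised it on its own) came out 2.5 kcal/mol too high. On the character of the saddle point: the blind forecast that the transition state would be early holds: the transition state is early. On the length of the breaking bond: the blind forecast of 1.95 Å for N1-C9 at the transition state came out 0.11 Å too long, which counts as a hit.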